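`COC(=O)[N:3]=[N+:7]=[N-:1].CC[C:8](C)=[CH2:6]`

The bonds to be made are N3-C8 and N1-C6, and both can be read from the reaction as drawn, `COC(=O)[N:3]=[N+:7]=[N-:1].CC[C:8](C)=[CH2:6]>>CC[C@@:8]1(C)[N:3](C(=O)OC)[N:7]=[N:1][CH2:6]1`. N3 is the nitrogen that carries the methoxycarbonyl group, N1 is the terminal nitrogen of the azide, C8 is the alkene carbon bearing the methyl and ethyl groups, and C6 is the methylene end. N3-N7 drops to a single bond, and C8-C6 drops to a single bond as well. Every atom of the two molecules stays in the product, and the drawn product holds a five-membered ring of C8, N3, N7, N1 and C6.

As drawn, from left to right, this step is a 1,3-dipolar cycloaddition of an azide to an alkene.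

At the saddle point of this step, the reacting atoms form a ring of five atoms. That saddle point and the minima on both sides were optimised at B3LYP-D3(BJ)/def2-SVP in the gas phase, and every other level in this discussion is a single point on those geometries. The case therefore concerns one saddle point seen through several levels. How high is the barrier at the level of the optimisation? How far does that number differ at B3LYP-D3(BJ)/6-31G(d), which changes the basis set, and at ωB97X-D/def2-SVP, which keeps the basis set and changes the functional? And what becomes of the reaction energy?

Here the level is B3LYP-D3(BJ)/def2-SVP in the gas phase, energies are told in electronic energy and a barrier is measured from the separated molecules, save where something else is named.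

The basis set comes up for examination ahead of the functional. In electronic energy in the gas phase, the change from B3LYP-D3(BJ)/def2-SVP to B3LYP-D3(BJ)/6-31G(d)//B3LYP-D3(BJ)/def2-SVP lowers the barrier, counted from the separated molecules, by 1.9 kcal/mol. Turning to the functional, with the basis set kept, in electronic energy in the gas phase, the change from B3LYP-D3(BJ)/def2-SVP to ωB97X-D/def2-SVP//B3LYP-D3(BJ)/def2-SVP raises the barrier, counted from the separated molecules, by 4.9 kcal/mol.

The barriers themselves can now be set down in the same sequence of levels, starting from the level of the optimisation. There the step carries an 11.9 kcal/mol barrier at B3LYP-D3(BJ)/def2-SVP in the gas phase, in electronic energy, above the separated molecules. The single point with the changed basis set gives a 10.0 kcal/mol barrier at B3LYP-D3(BJ)/6-31G(d)//B3LYP-D3(BJ)/def2-SVP in the gas phase, in electronic energy, above the separated molecules. The single point with the changed functional gives a 16.8 kcal/mol barrier at ωB97X-D/def2-SVP//B3LYP-D3(BJ)/def2-SVP in the gas phase, in electronic energy, above the separated molecules.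

The two ends of the step remain to be compared, again level by level. The level of the optimisation gives a -31.1 kcal/mol reaction energy at B3LYP-D3(BJ)/def2-SVP in the gas phase, in electronic energy, between the separate, relaxed molecules of the two sides. With the changed basis set, the step has a -33.1 kcal/mol reaction energy at B3LYP-D3(BJ)/6-31G(d)//B3LYP-D3(BJ)/def2-SVP in the gas phase, in electronic energy, between the separate, relaxed molecules of the two sides. With the changed functional, it has a -37.7 kcal/mol reaction energy at ωB97X-D/def2-SVP//B3LYP-D3(BJ)/def2-SVP in the gas phase, in electronic energy, between the separate, relaxed molecules of the two sides. Outside that comparison, ωB97M-V/def2-TZVP, which benchmarks usually find more accurate, gives this step a barrier of 19.7 kcal/mol and a reaction energy of -32.9 kcal/mol on the same geometries.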